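Bonds to make and break in `CC(=O)[N-:5]/[N+:7](C)=[N:8]/C(F)(F)F.Cl[C:2]#[CH:3]>>CC(=O)[N:5]1[N:7](C)[N:8](C(F)(F)F)[C:2](Cl)=[CH:3]1`: N8-C2 and N5-C3 are new on the right, and every atom pair bonded on the left stays bonded. The step drawn here, read from left to right, is a 1,3-dipolar cycloaddition of an azimine to an alkyne. Left side, two molecules. The azimine `CC(=O)[N-:5]/[N+:7](C)=[N:8]/C(F)(F)F` is an open chain of three nitrogens, N5, N7 and N8. N5 carries the formal negative charge and an acetyl group, N7 carries the formal positive charge and a methyl group, and N8 carries a trifluoromethyl group and is drawn double-bonded to N7. The alkyne `[CH:3]#[C:2]Cl` has a chlorine on C2 and a hydrogen on C3. Right side, one molecule: `CC(=O)[N:5]1[CH:3]=[C:2](Cl)[N:8](C(F)(F)F)[N:7]1C`, a five-membered ring of N5, N7, N8, C2 and C3, with no formal charges left. N8, the end with the trifluoromethyl group, closes onto C2, the carbon with the chlorine; N5, the acetyl end, closes onto C3, the carbon with the hydrogen. N8-N7 drops to a single bond. C2-C3, triple on the left, is a double bond in the ring. N7 ends up with three single bonds, to N5, N8 and its methyl carbon. The geometries come from B3LYP-D3(BJ)/def2-SVP and stay the same at both levels; each reaction energy is taken between the separate, relaxed molecules of the two sides; all energies are electronic energies in the gas phase. At B3LYP-D3(BJ)/def2-SVP this step's reaction energy is -69.8 kcal/mol; at B3LYP-D3(BJ)/def2-TZVP it is -61.0 kcal/mol, a shift of +8.8 kcal/mol. Within the class, over 413 counted steps, the shift has its median at +9.5 kcal/mol; +7.8 kcal/mol to +11.4 kcal/mol holds eight of ten; this step, one of those counted, lies inside that span. For a further step of this class, add 9.5 kcal/mol to the value at B3LYP-D3(BJ)/def2-SVP, and the result estimates its reaction energy at B3LYP-D3(BJ)/def2-TZVP, allowing 1.9 kcal/mol, that span's farthest reach from its median; the margin is on the shift between the two levels alone, not on how accurate either level is. Applied to this step, the rule turns -69.8 kcal/mol into -60.3 kcal/mol (plus 9.5 kcal/mol); at B3LYP-D3(BJ)/def2-TZVP the calculation gives -61.0 kcal/mol; the difference, 0.7 kcal/mol, is inside the margin.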